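`C[C:2]#[CH:8].C[S:5][OH:3]>>C/[CH:2]=[CH:8]/[S@:5](C)=[O:3]`

`FC(F)(F)[C:2]#[CH:8].C[S:5][OH:3]>>C[S@@:5](/[CH:8]=[CH:2]/C(F)(F)F)=[O:3]`

One class holds both reactions shown: taken from left to right as drawn, either one is a syn addition of a sulfenic acid to an alkyne over five centres, giving the vinyl sulfoxide.

The methyl member and the trifluoromethyl member have the same sulfenic acid on the left-hand side, with H3 on O3 and O3 on S5, and beside it a terminal alkyne whose triple bond joins C2 and C8. On the right-hand side of each stands a single molecule, the vinyl sulfoxide, in which S5 carries O3 and C8. Two bonds are new there, C2-H3 and C8-S5, and O3-H3 is gone; C2-C8, triple on the left, is drawn double on the right, and so is O3-S5, single on the left. The one group that is changed is the substituent on C2: a methyl group in the methyl member, a trifluoromethyl group in the trifluoromethyl member. On both sides it is bonded directly to C2, an atom whose bonds change, and C2 separates it from C8.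

Lower means more negative or less positive, and a lower member is named only where the two differ by more than 1.0 kcal/mol; the structures of reactants and products were optimised once, at B3LYP-D3(BJ)/def2-SVP, and their harmonic frequencies come from that level too; right-hand side less left-hand side, taken between the separate, relaxed molecules of the two sides: that is either member's reaction energy; only the kind of energy changes; level and medium stay B3LYP-D3(BJ)/def2-SVP and the gas phase; free energy is meant at 298.15 K, with each molecule as an ideal gas at 1 atm; two molecules end as one in both reactions: translation and rotation are given up for vibration, a loss of entropy that the free energy counts and the electronic energy does not. In electronic energy the reaction energy of the methyl member is -24.7 kcal/mol and that of the trifluoromethyl member -32.3 kcal/mol; the two differ by 7.6 kcal/mol, with the trifluoromethyl member the lower. The methyl member's reaction energy in free energy amounts to -10.5 kcal/mol, the trifluoromethyl member's to -18.0 kcal/mol: a difference of 7.5 kcal/mol, and the trifluoromethyl member lies lower. The difference, the trifluoromethyl member's reaction energy less the methyl member's, is what a formal exchange would cost or give: the trifluoromethyl member's reaction forwards together with the methyl member's backwards. Between electronic energy and free energy the shifts in reaction energy are +14.2 kcal/mol for the methyl member, +14.3 kcal/mol for the trifluoromethyl member; the difference was -7.6 kcal/mol and becomes -7.5 kcal/mol: a change of 0.1 kcal/mol. For 217 pairs from 172 reactions of the class, a pair's difference changes by a median of 0.4 kcal/mol, against 14.9 kcal/mol for a reaction energy alone, both as sizes; in eight pairs out of ten the change is 0.8 kcal/mol or less; of 144 pairs with a lower member in electronic energy, that member is still the lower in free energy in 135, the other one in none, and the call is too close in 9; this pair was itself counted. If the pair is a new one of this class, take the difference in free energy to be its value in electronic energy: within 0.8 kcal/mol of that value eight times out of ten; in 135 of the 144 ranked pairs the lower member stays the same; the 0.4 kcal/mol of a difference compares with 14.9 kcal/mol for a reaction energy on its own: at least double; what is measured is the change of the kind of energy, not the error of the harmonic treatment. Held against that rule, this pair's difference changes by 0.1 kcal/mol, within the rule's 0.8 kcal/mol; the ranking is the same both times: the trifluoromethyl member lies lower in electronic energy and in free energy.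

How often such an estimate holds was counted on some computed cases of the class; for further cases it may hold less often.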